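I start with what is drawn. The diene is `CO/[CH:2]=[CH:6]\[CH:8]=[CH2:5]`. C2 carries a methoxy group, and C5 is a plain methylene end. Between them sit C6 and C8, each with one hydrogen. The other molecule is `O=C/[CH:4]=[CH:7]/Cl`. C4 carries the aldehyde group, and C7 carries the chlorine.

Now the product, `CO[C@@H:2]1[CH:6]=[CH:8][CH2:5][C@H:7](Cl)[C@H:4]1C=O`. It holds a ring of six carbons. C5-C7 is a new bond. C2-C4 is a new bond. C8-C6 rises to a double bond. C5-C8 drops to a single bond, C6-C2 drops to a single bond, and C7-C4 drops to a single bond. At the transition state the reacting atoms form a ring of six atoms, endo, with the diene s-cis. The methoxy carbon C2 ends up next to the aldehyde carbon C4. The methylene end C5 ends up next to the chlorine carbon C7.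

That fixes the step. What remains open? How high is the barrier? And how does that number change with the kind of energy I quote?

I need a convention before any number: barriers are counted from the separated molecules; unless something else is named they are given in electronic energy, in the gas phase, at ωB97M-V/def2-TZVP//B3LYP-D3(BJ)/def2-SVP.

For the bare saddle point the calculation finds a barrier of 18.1 kcal/mol in electronic energy above the separated molecules at ωB97M-V/def2-TZVP//B3LYP-D3(BJ)/def2-SVP in the gas phase. That is my starting value.

Next kind. Zero-point energy is the vibrational energy that a molecule keeps even in its lowest vibrational state. With it, I read a barrier of 20.1 kcal/mol in electronic energy with zero-point energy above the separated molecules at ωB97M-V/def2-TZVP//B3LYP-D3(BJ)/def2-SVP in the gas phase.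

I move one kind on and get a barrier of 19.0 kcal/mol in enthalpy above the separated molecules at ωB97M-V/def2-TZVP//B3LYP-D3(BJ)/def2-SVP in the gas phase.

Then free energy, and I take the step as computed: going from electronic energy to free energy (harmonic, 1 atm) at B3LYP-D3(BJ)/def2-SVP in the gas phase raises the barrier, counted from the separated molecules, by 16.4 kcal/mol. The result is a barrier of 34.4 kcal/mol in free energy (harmonic, 1 atm) above the separated molecules at ωB97M-V/def2-TZVP//B3LYP-D3(BJ)/def2-SVP in the gas phase.

What does the treatment of the low modes do? With that treatment, going from electronic energy to free energy (low modes after Grimme, 1 atm) at B3LYP-D3(BJ)/def2-SVP in the gas phase raises the barrier, counted from the separated molecules, by 16.3 kcal/mol.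

Last, the standard state. I keep the harmonic treatment and change only the reference concentration, which leaves a barrier of 32.5 kcal/mol in free energy (harmonic, 1 M) above the separated molecules at ωB97M-V/def2-TZVP//B3LYP-D3(BJ)/def2-SVP in the gas phase.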